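Look with me at what sits around the reacting atoms in `CC(=O)[C:3](/[CH:2]=[N:7]/C)=[N+:5]=[N-:8]>>CC(=O)[c:3]1[cH:2][n:7](C)[n:8][n:5]1`. What do you find on C3? An acetyl group and the diazo unit, N5 and N8. Beside it stands C2, a carbon with one hydrogen and a double bond to N7, and N7 carries a methyl group. Now compare the two sides. The bond N7-N8 forms and closes the ring. The drawn product has a five-membered ring holding three nitrogens.

As drawn, from left to right, this step is a ring closure of an alpha-diazoimine to a 1,2,3-triazole.

From the structures one would expect the lone pair on N7 to attack N8. The forecaster pictured the drawn imine as already poised for closure. It reasoned that a closure with polarized termini and no bond breaking should be easy. The forecaster expected a clear release of energy as the diazo unit became part of the new ring. The forecaster thought the acetyl group would temper that release by stabilizing the open form.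

So how high is the climb? What follows is electronic energy at ωB97M-V/def2-TZVP on geometries from B3LYP-D3(BJ)/def2-SVP in the gas phase wherever nothing else is named, with each barrier counted from the reactant at its lowest located minimum. For this closure, the calculation finds an 8.6 kcal/mol barrier in electronic energy above the reactant at its lowest located minimum at ωB97M-V/def2-TZVP//B3LYP-D3(BJ)/def2-SVP in the gas phase. On the height of the climb, the blind forecast of 11.0 kcal/mol for the barrier in electronic energy above the reactant at its lowest located minimum at ωB97M-V/def2-TZVP//B3LYP-D3(BJ)/def2-SVP in the gas phase came out 2.4 kcal/mol too high.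

Does that number depend on the kind of energy you quote? Zero-point energy is the vibrational energy that a molecule keeps even at absolute zero. With that term included, you have an 8.3 kcal/mol barrier in electronic energy with zero-point energy above the reactant at its lowest located minimum at ωB97M-V/def2-TZVP//B3LYP-D3(BJ)/def2-SVP in the gas phase. And enthalpy? It stands at a 7.9 kcal/mol barrier in enthalpy above the reactant at its lowest located minimum at ωB97M-V/def2-TZVP//B3LYP-D3(BJ)/def2-SVP in the gas phase. Harmonic free energy comes to an 8.1 kcal/mol barrier in free energy (harmonic, 1 atm) above the reactant at its lowest located minimum at ωB97M-V/def2-TZVP//B3LYP-D3(BJ)/def2-SVP in the gas phase. Change the standard state and you read an 8.1 kcal/mol barrier in free energy (harmonic, 1 M) above the reactant at its lowest located minimum at ωB97M-V/def2-TZVP//B3LYP-D3(BJ)/def2-SVP in the gas phase. Treat the low modes differently and you get an 8.6 kcal/mol barrier in free energy (low modes after Grimme, 1 atm) above the reactant at its lowest located minimum at ωB97M-V/def2-TZVP//B3LYP-D3(BJ)/def2-SVP in the gas phase. That treatment with the other standard state gives an 8.6 kcal/mol barrier in free energy (low modes after Grimme, 1 M) above the reactant at its lowest located minimum at ωB97M-V/def2-TZVP//B3LYP-D3(BJ)/def2-SVP in the gas phase.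

Now keep the geometries and change the level. On the geometries optimised at B3LYP-D3(BJ)/def2-SVP, the saddle point's and those of the minima on both sides, the barrier in electronic energy above the reactant at its lowest located minimum in the gas phase comes to 6.5 kcal/mol at B3LYP-D3(BJ)/def2-SVP, 9.7 kcal/mol at M06-2X/6-31G(d), 10.9 kcal/mol at M06-2X/def2-TZVP, 8.5 kcal/mol at ωB97X-D/6-311+G(d,p) and 8.6 kcal/mol at ωB97M-V/def2-TZVP. How far does each level stand from the one that made the geometries? In electronic energy in the gas phase, the change from B3LYP-D3(BJ)/def2-SVP to M06-2X/6-31G(d)//B3LYP-D3(BJ)/def2-SVP raises the barrier, counted from the reactant at its lowest located minimum, by 3.2 kcal/mol. Beside it, in electronic energy in the gas phase, the change from B3LYP-D3(BJ)/def2-SVP to M06-2X/def2-TZVP//B3LYP-D3(BJ)/def2-SVP raises the barrier, counted from the reactant at its lowest located minimum, by 4.4 kcal/mol. A third comparison completes the set: in electronic energy in the gas phase, the change from B3LYP-D3(BJ)/def2-SVP to ωB97X-D/6-311+G(d,p)//B3LYP-D3(BJ)/def2-SVP raises the barrier, counted from the reactant at its lowest located minimum, by 1.9 kcal/mol.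

Where does the step lead? The path ends with a -23.9 kcal/mol reaction energy in electronic energy between the minima at the two ends of the path at ωB97M-V/def2-TZVP//B3LYP-D3(BJ)/def2-SVP in the gas phase. The geometry's own level gives a -19.4 kcal/mol reaction energy in electronic energy between the minima at the two ends of the path at B3LYP-D3(BJ)/def2-SVP in the gas phase. The two sides also show a -23.9 kcal/mol reaction energy in electronic energy between the separate, relaxed molecules of the two sides at ωB97M-V/def2-TZVP//B3LYP-D3(BJ)/def2-SVP in the gas phase. The blind forecast of -22.0 kcal/mol for the reaction energy in electronic energy between the separate, relaxed molecules of the two sides at ωB97M-V/def2-TZVP//B3LYP-D3(BJ)/def2-SVP in the gas phase came out 1.9 kcal/mol too high, which counts as a hit.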